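`C[C:6](C)=[S+:7][O-:5].O=C/[CH:4]=[CH:8]/c1ccco1`

Bonds to account for: C6-C8 and O5-C4, both new, read off `C[C:6](C)=[S+:7][O-:5].O=C/[CH:4]=[CH:8]/c1ccco1>>C[C:6]1(C)[S:7][O:5][C@@H:4](C=O)[C@@H:8]1c1ccco1`.

The step drawn here, read from left to right, is a 1,3-dipolar cycloaddition of a sulfine (a thiocarbonyl oxide) to an alkene.

On the left, the sulfine `C[C:6](C)=[S+:7][O-:5]` is a chain of three atoms, C6, S7 and O5, with a positive formal charge on S7 and a negative one on O5. C6 carries two methyl groups and is double-bonded to S7. The alkene partner `O=C/[CH:4]=[CH:8]/c1ccco1` has its double bond between C4 and C8, drawn trans. C4 carries a formyl group and one hydrogen. C8 carries one hydrogen and a furan ring, attached through the ring carbon next to the furan oxygen. On the right stands one neutral molecule, `C[C:6]1(C)[S:7][O:5][C@@H:4](C=O)[C@@H:8]1c1ccco1`, a five-membered ring running C6, S7, O5, C4, C8 and back to C6. The formyl-bearing C4 has O5 as its ring neighbour on one side, and the furan-bearing C8 has C6. C6-S7 drops to a single bond, and C8-C4 drops to a single bond: those two double bonds are what is gone. C4 and C8 are stereocentres in the product, each drawn with a defined configuration.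

Both levels are run on one set of geometries, from B3LYP-D3(BJ)/def2-SVP; all energies are electronic energies in the gas phase; by reaction energy is meant the difference between the separate, relaxed molecules of the two sides. This step's reaction energy is -27.1 kcal/mol at B3LYP-D3(BJ)/def2-SVP and -23.7 kcal/mol at ωB97M-V/def2-TZVP; the shift is +3.4 kcal/mol. In this class, with 512 steps counted, the median shift is +8.1 kcal/mol and eight of ten fall between +6.5 kcal/mol and +9.6 kcal/mol; this step, one of those counted, lies under that span. With a further step of this class in hand, the class's rule gives that step's reaction energy at ωB97M-V/def2-TZVP as the one at B3LYP-D3(BJ)/def2-SVP plus 8.1 kcal/mol, give or take 1.6 kcal/mol, as far as that span reaches from the median; what the margin covers is the shift's spread among the counted steps, not the error of either level. For this step the rule yields -27.1 kcal/mol plus 8.1 kcal/mol, that is -19.0 kcal/mol; at ωB97M-V/def2-TZVP the calculation gives -23.7 kcal/mol; the two values lie 4.7 kcal/mol apart, outside the margin.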